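At the reactant end of the path, where no bond has started to change, the step is written `O=[S:10]1(=O)[CH2:1][CH:2]=[CH:4][C:3](C2CC2)=[CH:5][CH2:8]1>>O=[S:10]=O.C1CC1/[C:3](=[CH:4]/[CH:2]=[CH2:1])[CH:5]=[CH2:8]`. The step drawn here, read from left to right, is a cheletropic loss of sulfur dioxide from a 2,7-dihydrothiepine 1,1-dioxide to a hexa-1,3,5-triene whose middle double bond is cis along the chain.

The reactant `O=[S:10]1(=O)[CH2:1][CH:2]=[CH:4][C:3](C2CC2)=[CH:5][CH2:8]1` is built on a single ring of seven atoms: the sulfur atom S10 and six carbons, which read round the ring as C1, C2, C4, C3, C5 and C8. S10 carries two oxygen atoms, each drawn with a double bond, and it is bonded to C1 and to C8 within the ring. C1 and C8 are methylene carbons, each with two hydrogens. C1 is bonded to C2, and C8 is bonded to C5. The ring's two carbon-carbon double bonds are C2-C4 and C3-C5, and these are joined through the single bond C4-C3. C2, C4 and C5 each bear one hydrogen.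

The one substituent on the ring carbons is a cyclopropyl group, attached to C3 through one of its three ring carbons. Neither S10, C1 nor C8 bears a substituent of its own. The cyclopropyl group stands two bonds from C8 and three bonds from C1, so the two reacting carbons differ as drawn: C5, next to C8, is bonded to the substituted C3, whereas C2, next to C1, is bonded to C4, which bears hydrogen.

In the drawn step two bonds break, C1-S10 and C8-S10. The sulfur atom leaves with its two oxygens as `O=S=O`. The six carbons keep all their connections to one another and remain as the open chain `[CH2:1]=[CH:2]/[CH:4]=[C:3](\[CH:5]=[CH2:8])C1CC1`, which runs C1, C2, C4, C3, C5, C8 and has a methylene end at C1 and another at C8. Along this chain the double bonds are redrawn. C1-C2 rises to a double bond, C4-C3 rises to a double bond and C5-C8 rises to a double bond. C2-C4 drops to a single bond and C3-C5 drops to a single bond. The cyclopropyl group stays on C3, which in the product is a carbon of the double bond C4-C3. No atom carries a formal charge on either side of the reaction.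

A bond's progress is the share made of its change in Wiberg bond order from end to end of the path; the energies, electronic, in the gas phase, at B3LYP-D3(BJ)/def2-SVP, count from the minimum at the reactant end of the path. 20.3 kcal/mol is the barrier, +10.0 kcal/mol the reaction energy. The saddle point in numbers: C1-S10 2.21 Å (bond order 0.36) and C8-S10 2.53 Å (bond order 0.19). On the mean the two breaking bonds have come 63% of their way at the saddle point; the 106 steps of its class computed alike show a median of 64%, eight of ten between 59% and 67%: this step lies inside that span. Of these steps the half with a reaction energy of +12.3 kcal/mol or under has its saddle points at a median of 63%, the other half at 65%: 2 points apart, the less uphill half the less far along, but step by step the tie is weak (a correlation of +0.47 between reaction energy and progress; under +0.50): in this class the two halves do not part clearly; this step is of the less uphill half. Three classes computed alike, in the order of their median reaction energies, each with that median and with the median of how far the bonds have come at its saddle points: 101 steps of the kind a gas-phase shift of a hydrogen from oxygen to silicon within the Lewis adduct of a silylene with a single water or alcohol molecule, the second half of the insertion into the O-H bond: -55.2 kcal/mol, 60%; 168 steps of the kind a [3,3]-sigmatropic rearrangement of an allylic cyanate or thiocyanate to an isocyanate or isothiocyanate: -29.7 kcal/mol, 38%; this step's own class, 106 steps: +12.3 kcal/mol, 64%. On a next step of this step's class allow for 5 points to either side of the class's median: eight of ten or more of its steps lie within that. On the same geometries the more reliable ωB97M-V/def2-TZVP gives this step a barrier of 37.7 kcal/mol and a reaction energy of +21.1 kcal/mol. At ωB97M-V/def2-TZVP the median reaction energy for this step's class would be about +22 kcal/mol in place of +12.3 kcal/mol.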